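Question: in the step `CC/[N:2]=[C:6](\C)[N:8](C1CC1)[C:7](C)=O>>CC[N:2](/[C:6](C)=[N:8]/C1CC1)[C:7](C)=O`, which bonds change between which atoms, and what stands at those atoms? In the reactant `CC/[N:2]=[C:6](\C)[N:8]([C:7](C)=O)C1CC1`, N8 bears a cyclopropyl group and an acetyl group, whose carbonyl carbon is C7. The amidine carbon C6 lies between the two nitrogens, bears a methyl group and is double-bonded to N2, which bears an ethyl group. The product `CC[N:2]([C:7](C)=O)/[C:6](C)=[N:8]/C1CC1` is again an amidine: N2 bears the ethyl and acetyl groups, and N8 bears the cyclopropyl group. The step drawn here, read from left to right, is a 1,3-shift of an acyl group between the two nitrogens of an amidine. The carbonyl carbon C7 passes from N8 to N2: the C7-N2 bond forms and the C7-N8 bond breaks. In the same step, N8-C6 rises to a double bond and C6-N2 drops to a single bond. The two nitrogens differ in their other substituent, ethyl on N2 and cyclopropyl on N8, so the two sides of the step are different molecules. As its zero a barrier has the reactant at its lowest located minimum; the geometries are those optimised in the gas phase, and a solvent model enters by single-point energies on them; one level serves throughout, B3LYP-D3(BJ)/def2-SVP, and the energies are electronic. The barrier of this step is 29.9 kcal/mol in the gas phase, 28.6 kcal/mol in a conductor-like polarizable continuum model of toluene; the shift with the change of medium is -1.3 kcal/mol. Taking the 86 counted steps of the class together, the shift of the barrier has -1.1 kcal/mol as its median and -2.0 kcal/mol to -0.4 kcal/mol as the span of eight in ten; this step is one of the counted; it lies within that span. Where a further step of this class comes in, the barrier in the gas phase less 1.1 kcal/mol serves as the estimate of the one in the conductor-like model of toluene, plus or minus 0.9 kcal/mol (so far does the span reach from its median); that margin is on the change of medium alone; the margin of this class is larger than half of its median shift (0.9 kcal/mol against 1.1 kcal/mol): in eight of ten counted steps the barrier shifts the same way, by -2.0 kcal/mol at one end and -0.4 kcal/mol at the other. This step's barrier by the rule is 29.9 kcal/mol less 1.1 kcal/mol, which is 28.8 kcal/mol, beside 28.6 kcal/mol computed in the conductor-like model of toluene; the gap, 0.2 kcal/mol, lies inside the margin; with nothing taken off the gap would be 1.3 kcal/mol.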